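A: How high is the barrier for this step?

B: Start at the drawing. `[Pd+:6]<-1([c:4]2cc(c(-n3c(=S)n4n(CCCC4)c3=S)cc2OC(C)C)F)(<-[P:1](C)(C)C)(<-[P:3](C)(C)C)<-[CH2:5]=[CH2:2]1>>[Pd+:6]1(<-[P:1](C)(C)C)(<-[P:3](C)(C)C)<-[c:4]2([CH2:2][CH2:5]1)c(cc(c(F)c2)-n1c(n2n(c1=S)CCCC2)=S)OC(C)C`. The step is the shift of an aryl carbon from cationic palladium to a bound alkene.

A: An arrow shows a ligand atom that lends electrons to the metal, and neighbouring carbons with arrows are held side-on as one unit. The neural network potential OrbMol v2 yielded structures and energies.

B: The ligands of Pd6 at the start include two trimethylphosphine ligands. Beside them Pd6 holds the aryl ring through C4 and the ethene unit through C5 and C2. The isopropoxy group sits on the ring carbon beside C4, and the ring also carries a fluorine and a fused nitrogen heterocycle with thione groups. The complex is a cation with one charge, treated without a counterion.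

A: The atoms to follow are Pd6, C4, C2 and C5. As drawn, C4-C2 forms, Pd6-C2 breaks and Pd6-C4 loosens. At the start C4 stands across Pd6 from P1, at the end C5 from P3, and no rearranged form was calculated.

B: The alkene starts in the plane of the other ligands, so no turn from an upright form is in the barrier. At the end C4 still fills a site on Pd6, and the drawing gives this looser hold as an arrow.

A: And the forecast?

B: The forecaster was given the structures, the type of step, the method and a remark on the start, but no number. The forecaster took the aryl carbon and P1 as strong donors competing across the metal, which left Pd6-C4 weakened and ready to migrate. It judged the alkene only modestly held, yet made a good electrophile by the positive charge. It pictured the aryl shifting toward C2 with its ring turned roughly perpendicular to the coordination plane, its pi cloud helping to carry the move. The isopropoxy group seemed to enrich C4 and help the shift, while the remote fluorine and the thione-bearing heterocycle mattered little and the small phosphines added little push, and on this basis it settled on a moderate barrier. For the saddle point it pictured an early to central geometry, with Pd6-C4 stretched only slightly beyond its starting length. For the product it weighed a new carbon-carbon bond and a metal-alkyl bond against the lost metal-alkene bond and pi bond, with the vacant site partly refilled by the ipso carbon and perhaps the nearby oxygen. The forecaster reasoned that this added up to a clear release of energy, short of a huge one.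

A: Now the calculation. The remaining steps of the cycle were not calculated. At the saddle point C4-C2 stands at 2.02 Å; it is 2.58 Å in the reactant form and 1.52 Å in the product form. In the reactant form Pd6-C4 is 2.05 Å, at the saddle point 2.14 Å. Pd6-C2 moves from 2.38 Å in the reactant form to 2.35 Å at the saddle and to 2.69 Å in the product form.

B: In the reactant form C5-C2 is 1.35 Å, at the transition state 1.42 Å, in the product form 1.52 Å. Pd6-C5 passes from 2.11 Å at the saddle to 2.06 Å in the product form. At the saddle point Pd6-P1 stands at 2.31 Å; it is 2.40 Å in the reactant form and 2.23 Å in the product form. In the reactant form Pd6-P3 is 2.30 Å, at the saddle point 2.34 Å, in the product form 2.41 Å.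

A: The forecast of 2.02 Å for C4-C2 in the transition structure met the computed value. The guess of 2.13 Å for Pd6-C4 at the saddle point lay 0.01 Å too short.

B: OrbMol v2 imitates ωB97M-V/def2-TZVPD, and a small network taught at this level on similar steps corrected its electronic energies.

A: Now the energies.

B: Values are gas-phase electronic energy, measured from the starting minimum, save where noted. The step needs a climb of 6.3 kcal/mol in electronic energy to the saddle point. One starting conformer lies behind the barrier. On the barrier in electronic energy the forecaster offered 15.0 kcal/mol, which is 8.7 kcal/mol too high.

A: The product form faces a barrier that comes to 22.6 kcal/mol in electronic energy for the way back. The end lies 16.3 kcal/mol below the start in electronic energy. On the end minus the start in electronic energy the forecaster offered -13.0 kcal/mol, which is 3.3 kcal/mol too high.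

B: The thermal terms were taken from the uncorrected potential. The calculation gives a free energy barrier of 7.1 kcal/mol at 298 K and one atmosphere (low modes after Grimme). The free energy of the step at 298 K comes to -14.6 kcal/mol.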